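`Cl/[CH:9]=[CH:2]\[CH:8]=[CH2:1].COC(=O)[C:6](Cl)=[CH2:3]`

When the group on C6 of the ester partner is varied among the chloro, hydroxymethyl, fluoro and bromo members, how high is the barrier, and which other quantity changes from member to member along with it?

The bonds change in a ring of six atoms at the transition state: C1, C8, C2 and C9 come from the diene `C=C/C=C\Cl`, and C3 and C6 come from the partner that carries the ester group. The chloro member serves as the drawn example: `Cl/[CH:9]=[CH:2]\[CH:8]=[CH2:1].COC(=O)[C:6](Cl)=[CH2:3]>>COC(=O)[C@@:6]1(Cl)[CH2:1][CH:8]=[CH:2][C@H:9](Cl)[CH2:3]1`. Two bonds form, C1-C6 and C9-C3, and none breaks. Around them the double bonds shift. C8-C2 rises to a double bond. C1-C8 drops to a single bond, C2-C9 drops to a single bond, and C6-C3 drops to a single bond. The product ring, as drawn, holds six carbon atoms and keeps one double bond, between C8 and C2.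

Each new bond joins one end of the diene to one end of the partner's double bond. C1 is a methylene end of the diene, and it bonds to C6, the carbon that bears the ester group and the varied group. C9 bears the chlorine of the diene, and it bonds to C3, the methylene end of the partner.

The diene is the same in all four members, and the partner varies: `[CH2:3]=[C:6](Cl)C(=O)OC`, `[CH2:3]=[C:6](CO)C(=O)OC`, `[CH2:3]=[C:6](F)C(=O)OC` and `[CH2:3]=[C:6](Br)C(=O)OC`. The varied group stands directly on C6, one of the reacting atoms, and outside the ring of six. As drawn, the members fall into two groups. In the chloro, fluoro and bromo members a halogen atom is bonded to C6. In the hydroxymethyl member a carbon atom is bonded to C6, and that carbon carries a hydroxyl group. Three questions are now open: how high the barriers are, what the reaction energies are, and how the two new bonds stand at the transition state.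

For the energies, the level is ωB97M-V/def2-TZVP//B3LYP-D3(BJ)/def2-SVP in the gas phase and the energies are given in electronic energy, unless something else is named; a barrier is counted from the separated molecules. How high is the barrier? Taking the fluoro and bromo members, the barrier in electronic energy above the separated molecules at ωB97M-V/def2-TZVP//B3LYP-D3(BJ)/def2-SVP in the gas phase for the fluoro member, 24.9 kcal/mol, is higher than that for the bromo member, 23.2 kcal/mol. Turning to the chloro and hydroxymethyl members, the barrier in electronic energy above the separated molecules at ωB97M-V/def2-TZVP//B3LYP-D3(BJ)/def2-SVP in the gas phase for the chloro member, 23.7 kcal/mol, and that for the hydroxymethyl member, 23.9 kcal/mol, are about the same. Over all four members the calculation finds a range of 1.7 kcal/mol between the lowest and the highest value of the barrier in electronic energy above the separated molecules at ωB97M-V/def2-TZVP//B3LYP-D3(BJ)/def2-SVP in the gas phase in the series. The series also has a range of 2.6 kcal/mol between the lowest and the highest value of the barrier in electronic energy above the separated molecules at B3LYP-D3(BJ)/def2-SVP in the gas phase in the series.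

Does the reaction energy change along with the barrier? Closing the ring with the chloro partner comes with a reaction energy of -49.4 kcal/mol in electronic energy between the separate, relaxed molecules of the two sides at ωB97M-V/def2-TZVP//B3LYP-D3(BJ)/def2-SVP in the gas phase for the chloro member. The hydroxymethyl partner has a reaction energy of -46.4 kcal/mol in electronic energy between the separate, relaxed molecules of the two sides at ωB97M-V/def2-TZVP//B3LYP-D3(BJ)/def2-SVP in the gas phase for the hydroxymethyl member. Next stands a reaction energy of -48.9 kcal/mol in electronic energy between the separate, relaxed molecules of the two sides at ωB97M-V/def2-TZVP//B3LYP-D3(BJ)/def2-SVP in the gas phase for the fluoro member. The bromo partner closes its ring with a reaction energy of -50.2 kcal/mol in electronic energy between the separate, relaxed molecules of the two sides at ωB97M-V/def2-TZVP//B3LYP-D3(BJ)/def2-SVP in the gas phase for the bromo member.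

Now the lengths of the new bonds at the transition state, taking the bond to the varied carbon C6 as the starting point. In rising order of the length of C1-C6 at the transition state: the fluoro member, 2.43 Å; the chloro member, 2.50 Å, and the bromo member, 2.51 Å, and the hydroxymethyl member, 2.51 Å, about the same. The remaining new bond appears in the optimised structures as C9-C3 at 2.11 Å at the transition state of the fluoro member and C9-C3 at 2.09 Å at the transition state of the hydroxymethyl member. The other two structures have C9-C3 at 2.07 Å at the transition state of the chloro member and C9-C3 at 2.07 Å at the transition state of the bromo member.

How far have the two new bonds come at the transition state? For this question, bond orders are Wiberg bond orders in the IAO basis, at B3LYP-D3(BJ)/def2-SVP. In the calculation, the two forming bonds have made 35% of their change in bond order on average at the transition state of the fluoro member, and the two forming bonds have made 35% of their change in bond order on average at the transition state of the chloro member. For the remaining pair, the two forming bonds have made 35% of their change in bond order on average at the transition state of the bromo member, and the two forming bonds have made 35% of their change in bond order on average at the transition state of the hydroxymethyl member. As for the position on the path, the transition state is early in all four members. Between the two new bonds, at the transition state of the chloro member, C1-C6 is less advanced than C9-C3, and at the transition state of the bromo member, C9-C3 is further along than C1-C6. At the transition state of the hydroxymethyl member, C1-C6 is less advanced than C9-C3.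

How evenly do the two new bonds change? The optimised structures carry a synchronicity of 0.69 at the transition state of the chloro member and a synchronicity of 0.69 at the transition state of the bromo member. Beside these stand a synchronicity of 0.73 at the transition state of the hydroxymethyl member and a synchronicity of 0.75 at the transition state of the fluoro member.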